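The question: how high is the barrier of the step below, and which numbers can be quoted for its one saddle point? The step as drawn is `n1cn[nH]c1Sc1cc(NC(c2cccc(c2)[N+](=O)[O-])=O)c2ccccc2[c:6]1[O-:3].[CH3:2][Br:5]>>c1c(cc([N+]([O-])=O)cc1)C(=O)Nc1cc(Sc2ncn[nH]2)[c:6](c2ccccc12)[O:3][CH3:2].[Br-:5]`. In the reactants, O3 sits on the ring carbon C6 and carries the formal negative charge. One neighbour of C6 bears a sulfur atom, which links to a ring with three nitrogens; the other neighbour is a ring-fusion carbon. The amide nitrogen stands on the same ring as C6, and the nitro group on a separate ring. C2 carries three hydrogens and Br5. O3-C2 forms and C2-Br5 breaks. The drawing shows a displacement of halide from an alkyl halide by an aryloxide. Two things are open: how high is the saddle point, and how does that height depend on the kind of energy and on the zero of the count?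

An energy needs a convention: numbers mean gas-phase electronic energy, counted from the isolated molecules, save where noted. The neural network potential OrbMol v2 supplied structures and energies. The calculation gives the step a barrier of 13.1 kcal/mol in electronic energy above the separate molecules. The path started from a single initial conformer.

What becomes of this number in free energy? Low modes after Grimme means that each vibration's entropy lies between that of a harmonic oscillator and that of a free rotor, the softer the vibration the closer to the rotor, while zero-point energy and enthalpy stay harmonic. The barrier measured from the separate molecules grows by 12.0 kcal/mol as free energy (low modes after Grimme, 1 atm and 298 K) is used instead of electronic energy. The step then carries a barrier of 25.1 kcal/mol in free energy above the separated molecules.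

From where is the barrier counted? From the partners' complex the electronic barrier is 8.0 kcal/mol higher than from the separated molecules. For the second zero the calculation assigns the step a barrier of 21.1 kcal/mol in electronic energy above the partners' complex. The same saddle point also carries a barrier of 22.5 kcal/mol in free energy above the complex of both partners. The potential approximates ωB97M-V/def2-TZVPD.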